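The bonds to make, and the ones that have to change, stand in this drawing: `C[c:1]1[n:5][n:8][cH:3][n:11][n:7]1.CC[C:4]#[CH:9]>>CC[C:4]1=[CH:9][C@@H:3]2[N:8]=[N:5][C@@:1]1(C)[N:7]=[N:11]2`. The step drawn here, read from left to right, is a Diels-Alder reaction of an azine with an alkyne. The azine `C[c:1]1[n:5][n:8][cH:3][n:11][n:7]1` is a six-membered ring of two carbons and four nitrogens, running C1, N5, N8, C3, N11, N7. C1 carries a methyl group and C3 a hydrogen, and these two carbons stand opposite each other in the ring. The alkyne `[CH:9]#[C:4]CC` has its triple bond at the chain end: C4 carries an ethyl group, C9 a hydrogen, and C4-C9 is the triple bond. Two bonds form, C1-C4 and C3-C9, each joining a ring carbon of the azine to one end of the alkyne. C4-C9 drops to a double bond. C1-N5, C1-N7, N8-C3 and N11-C3 drop to single bonds, and N5-N8 and N7-N11 each rise to a double bond. The product `CC[C:4]1=[CH:9][C@H:3]2[N:11]=[N:7][C@:1]1(C)[N:5]=[N:8]2` is bicyclic, with three two-atom bridges between C1 and C3: N5-N8, N7-N11 and C4-C9. The bridgehead C1 bears the methyl group, the bridgehead C3 bears the hydrogen, and the ethyl group on C4 stands next to C1.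

One level throughout, B3LYP-D3(BJ)/def2-SVP, gas phase, geometries and harmonic frequencies included; in this class two molecules meet at the saddle point; each barrier is taken from the separated molecules. To the electronic barrier is added the change in zero-point energy, the energy that a molecule's vibrations keep even at absolute zero. This step shows 14.5 kcal/mol as electronic barrier and 15.8 kcal/mol with zero-point energy, hence a correction of +1.3 kcal/mol. The corrections of 182 counted steps of the class have a median of +1.1 kcal/mol; four fifths lie from +0.8 kcal/mol to +1.5 kcal/mol; the step told here lies inside that range. The rule to carry over: electronic barrier plus 1.1 kcal/mol gives the barrier with zero-point energy, within 0.4 kcal/mol for at least four in five counted steps. Checked on this step itself: 15.6 kcal/mol from the rule, 15.8 kcal/mol from the calculation, a distance of 0.2 kcal/mol, inside the margin.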